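How high is the barrier for this ring to leave its chair? The drawing answers first with the atoms involved.

`O=C(c1nn(Cc2ccc(-n3cccn3)cc2)c2ccccc12)[NH:6][C@H:1]1[CH2:2][CH2:7][CH2:9][CH2:4][C@@H:8]1[OH:3]`

The moving part is the ring of carbons C1-C8-C4-C9-C7-C2, with an amide on one ring carbon and a hydroxyl on its neighbour. An arm of indazole, benzyl and pyrazole hangs from the amide carbonyl. The motion is a cyclohexane ring leaving its chair. N6 on C1 is equatorial and O3 on C8 is equatorial in the starting chair. The ring starts as a chair and ends as a twist-boat.

The forecast began from the chair, judging its neighbouring trans pair to give about the best form this ring can adopt. It placed N6 and O3 gauche across C1-C8, near enough for a hydrogen bond in the gas phase, most likely from H3 to the amide carbonyl oxygen, and counted that contact as extra stability at the start. Leaving the chair was taken to cost about what it costs bare cyclohexane, the main penalty being torsional eclipsing, and the parent values served as the starting estimate. The substituents were thought to change this only slightly, as a trans pair can sit pseudo-equatorially in a twist-boat without a serious axial clash. The forecast also reasoned that the ring would flatten at the unsubstituted carbons C2, C7, C9 and C4, sparing the N6-C1-C8-O3 torsion and letting the hydrogen bond survive with some strain. The distant indazole, benzyl and pyrazole portion was treated as a spectator that might fold a little. It therefore settled on a barrier just above the parent value and an end point at about the parent twist-boat energy.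

The medium is the gas phase, the energy electronic, the zero the starting minimum. OrbMol v2 mimics ωB97M-V/def2-TZVPD; it is a neural network potential and no DFT calculation; only one starting conformer was followed. The calculation gives a barrier of 9.3 kcal/mol. The guess for the barrier, 10.8 kcal/mol, lay 1.5 kcal/mol too high. Counted from the start, the final form is 4.0 kcal/mol higher. The forecast of 6.0 kcal/mol for end minus start was 2.0 kcal/mol too high. The final form faces a return barrier of 5.3 kcal/mol. At the top of the barrier the total pucker of the ring comes to 0.59 Å; it is 0.57 Å in the chair and 0.78 Å in the twist-boat. The group joined through C8-O3 turns along with it. The step stops short of the other chair, which was not computed.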